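Two reactions to keep apart: `COc1ccc([N+:2]([BH3-:4])=[CH2:5])cc1>>COc1ccc([N:2]([BH2:4])[CH3:5])cc1` and `c1coc([N+:2]([BH3-:4])=[CH2:5])c1>>c1coc([N:2]([BH2:4])[CH3:5])c1`. The two reactions shown share their class: either one, taken from left to right as drawn, is a hydride shift from boron to carbon in the Lewis adduct of a borane and an imine. One change separates the two structures: the group on N2 is a 4-methoxyphenyl ring in the 4-methoxyphenyl member and a 2-furyl ring in the 2-furyl member. The first ring has six carbons, the second four carbons and one oxygen. Left-hand side of each member: N2 carries a formal plus charge and a double bond to the methylene carbon C5, while B4 carries a formal minus charge and three hydrogens, H4 among them. Right-hand side of each member: no formal charges, B4 with two hydrogens, and C5 a methyl carbon with H4 as one of its three hydrogens. Bond changes are the same for both members: H4-C5 is a new bond, B4-H4 is lost, and C5-N2 drops to a single bond. On both sides the changed group is bonded directly to N2, an atom whose bonds change, and it has no bond to B4 or C5. In the 4-methoxyphenyl member the methoxy group stands para to the ring carbon bonded to N2, further off. In the 2-furyl member the ring oxygen stands next to the ring carbon bonded to N2. Gas phase and electronic energy are common to the four reaction energies; for both members the reaction energy is taken between the reactant and the product, each at its lowest located minimum, right-hand side less left-hand side; lower means further towards the negative; at 1.0 kcal/mol or less apart, two reaction energies are too close to call; structures are not part of the comparison: reactants and products are those optimised at B3LYP-D3(BJ)/def2-SVP for both levels. At B3LYP-D3(BJ)/def2-SVP the 4-methoxyphenyl member shows a reaction energy of -30.4 kcal/mol, the 2-furyl member one of -31.2 kcal/mol: too close to call, the difference being 0.8 kcal/mol. At ωB97M-V/def2-TZVP the reaction energy of the 4-methoxyphenyl member is -31.0 kcal/mol and that of the 2-furyl member -32.6 kcal/mol; the 2-furyl member's reaction energy is the lower of the two, by 1.6 kcal/mol. Subtracting the 4-methoxyphenyl member's reaction energy from the 2-furyl member's gives the energy of a formal exchange: the 2-furyl member's reaction forwards, the 4-methoxyphenyl member's backwards. The step from B3LYP-D3(BJ)/def2-SVP to ωB97M-V/def2-TZVP changes the reaction energy of the 4-methoxyphenyl member by -0.6 kcal/mol and that of the 2-furyl member by -1.4 kcal/mol; the difference was -0.8 kcal/mol and becomes -1.6 kcal/mol: a change of 0.8 kcal/mol. Within the class (115 counted pairs from 80 reactions), the median shift of a reaction energy is 0.3 kcal/mol in size, the median change of a difference 0.3 kcal/mol; eight in ten differences change by 0.6 kcal/mol or less; for the 79 pairs that can be ranked at B3LYP-D3(BJ)/def2-SVP, the ranking at ωB97M-V/def2-TZVP is the same in 74, reversed in none and too close to call in 5; the pairs counted for the class include this pair. On a further pair from this class, take the difference at ωB97M-V/def2-TZVP to be its value at B3LYP-D3(BJ)/def2-SVP: within 0.6 kcal/mol of that value eight times out of ten; the lower member stays the lower in 74 of 79 pairs that can be ranked; in this class one reaction energy alone shifts no more than a difference changes: 0.3 kcal/mol against 0.3 kcal/mol in the median; agreement between the two settings is counted; the accuracy of either level is a separate matter. This pair: a change of 0.8 kcal/mol in the difference, outside the 0.6 kcal/mol that covers eight pairs in ten; no ranking can be given at B3LYP-D3(BJ)/def2-SVP; at ωB97M-V/def2-TZVP the 2-furyl member is the lower.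

How often such an estimate holds was counted on some computed cases of the class; for further cases it may hold less often.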